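`CC[S@@:3]([CH2:5][CH3:2])=[N:6]S(=O)(=O)c1cccc(F)c1`

H2-N6 has to form, and H2-C2 and C5-S3 have to break, in this reaction: `CC[S@@:3]([CH2:5][CH3:2])=[N:6]S(=O)(=O)c1cccc(F)c1>>[CH2:2]=[CH2:5].CC[S:3][NH:6]S(=O)(=O)c1cccc(F)c1`. On the left, S3 carries two ethyl groups and a double bond to N6, and N6 carries the sulfonyl group with its fluorinated aryl ring. On the right, C2-C5 rises to a double bond, S3-N6 drops to a single bond, S3 keeps one ethyl group, and the former H2 is bonded to N6.

As drawn, from left to right, this step is a syn elimination of a sulfilimine over five centres, the nitrogen taking the beta hydrogen, giving an alkene and a sulfenamide.

How high is the saddle point of this step? Which of the several numbers that can be quoted for it is meant by the barrier? From what point does the count begin, and where does the path end?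

The bare electronic energy is the place to begin. Here the level is ωB97M-V/def2-TZVP//B3LYP-D3(BJ)/def2-SVP in the gas phase, energies are told in electronic energy and a barrier is measured from the reactant at its lowest located minimum, save where something else is named. The calculation finds a 35.2 kcal/mol barrier in electronic energy above the reactant at its lowest located minimum at ωB97M-V/def2-TZVP//B3LYP-D3(BJ)/def2-SVP in the gas phase for this step.

What becomes of that number when the vibrations of the molecule enter the count? Next comes a 31.5 kcal/mol barrier in electronic energy with zero-point energy above the reactant at its lowest located minimum at ωB97M-V/def2-TZVP//B3LYP-D3(BJ)/def2-SVP in the gas phase. Put as a shift, the barrier, counted from the reactant at its lowest located minimum, falls by 3.7 kcal/mol when electronic energy with zero-point energy takes the place of electronic energy at B3LYP-D3(BJ)/def2-SVP in the gas phase.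

What about the thermal terms? The enthalpy of activation is the difference in enthalpy between the saddle point and the reactant: the electronic energy difference plus the zero-point and thermal corrections at constant pressure. The climb in this kind of energy comes out as a 31.3 kcal/mol barrier in enthalpy above the reactant at its lowest located minimum at ωB97M-V/def2-TZVP//B3LYP-D3(BJ)/def2-SVP in the gas phase. Put as a shift, the barrier, counted from the reactant at its lowest located minimum, falls by 3.9 kcal/mol when enthalpy takes the place of electronic energy at B3LYP-D3(BJ)/def2-SVP in the gas phase.

Free energy is the next kind. In its harmonic form, the step carries a 32.2 kcal/mol barrier in free energy (harmonic, 1 atm) above the reactant at its lowest located minimum at ωB97M-V/def2-TZVP//B3LYP-D3(BJ)/def2-SVP in the gas phase. As a shift, the barrier, counted from the reactant at its lowest located minimum, falls by 3.0 kcal/mol when free energy (harmonic, 1 atm) takes the place of electronic energy at B3LYP-D3(BJ)/def2-SVP in the gas phase.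

How do the low modes enter? With their treatment after Grimme, the step carries a 31.9 kcal/mol barrier in free energy (low modes after Grimme, 1 atm) above the reactant at its lowest located minimum at ωB97M-V/def2-TZVP//B3LYP-D3(BJ)/def2-SVP in the gas phase.

And the standard state? The harmonic treatment at the other standard state gives a 32.2 kcal/mol barrier in free energy (harmonic, 1 M) above the reactant at its lowest located minimum at ωB97M-V/def2-TZVP//B3LYP-D3(BJ)/def2-SVP in the gas phase. The treatment after Grimme at that standard state gives a 31.9 kcal/mol barrier in free energy (low modes after Grimme, 1 M) above the reactant at its lowest located minimum at ωB97M-V/def2-TZVP//B3LYP-D3(BJ)/def2-SVP in the gas phase.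

From where is all of this counted? The left side of the drawn reaction holds one molecule. The path begins at a minimum of its own at that end. Counted from there, the saddle point carries a 35.2 kcal/mol barrier in electronic energy above the minimum at the reactant end of the path at ωB97M-V/def2-TZVP//B3LYP-D3(BJ)/def2-SVP in the gas phase.

Where does the step lead, once the alkene and the sulfenamide have formed? The path ends with a 3.7 kcal/mol reaction energy in electronic energy between the minima at the two ends of the path at ωB97M-V/def2-TZVP//B3LYP-D3(BJ)/def2-SVP in the gas phase. Its two ends also show a -4.0 kcal/mol reaction energy in electronic energy between the minima at the two ends of the path at B3LYP-D3(BJ)/def2-SVP in the gas phase.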